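In `C[CH3:3].C[C:1](N)(N)[CH:6]=O>>C[CH:1](N)N.C[CH2:3][CH:6]=O`, C1-H3 forms, C6-C3 forms, C3-H3 breaks and C1-C6 breaks. Sorted by what happens to the bonds, this step stands with steps that start from two molecules, from a public data set, recomputed alike, in which likewise a carbon-carbon bond forms, a carbon-hydrogen bond forms, a carbon-carbon bond breaks and a carbon-hydrogen bond breaks. Membership goes by the changing bonds and by which of them share an atom, not by what else the molecules bear; the largest member has 10 non-hydrogen atoms. One reactant is ethane, and its carbon C3 bears H3, two other hydrogens and a methyl group; no heteroatom stands on it. The other reactant is a neutral, open-chain aldehyde. Its carbon C1 bears a methyl group, two amino groups and the carbonyl carbon C6, so C1 has no hydrogen on it as drawn. C6 bears one hydrogen, a double bond to oxygen and C1. H3 travels from C3 to C1, and C6 travels from C1 to C3. At the saddle point, C1, H3, C3 and C6 form a ring of four atoms. New in the products are the former H3 on C1, which gives a diamine whose C1 bears that hydrogen beside its methyl and two amino groups, and C3 on C6, which gives propanal with an ethyl group on the carbonyl carbon. Both barriers are electronic energies in the gas phase, counted from the separated molecules, on geometries from B3LYP-D3(BJ)/def2-SVP. The barrier of this step: 77.8 kcal/mol at M06-2X/def2-TZVP; 79.6 kcal/mol at ωB97M-V/def2-TZVP; the move, +1.8 kcal/mol. For that change the class's median is +1.5 kcal/mol over 86 steps computed alike; eight of ten lie between +0.8 kcal/mol and +1.9 kcal/mol; this step lies inside that span. What to allow for on a next step of this class computed alike: 0.7 kcal/mol around the barrier at M06-2X/def2-TZVP with the class's median added, as in eight of ten or more of these steps. Taken as it is, this step's barrier at M06-2X/def2-TZVP misses the one at ωB97M-V/def2-TZVP by 1.8 kcal/mol; once the median is added the distance is 0.3 kcal/mol (the sum: 79.3 kcal/mol): within the allowance. This step belongs to the 86 steps counted.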